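`FC(F)(F)[C:5]([CH:10]=[C:1]=[O:4])=[O:7].Cl[C:6]#[CH:8]>>FC(F)(F)[c:5]1[cH:10][c:1](=[O:4])[cH:8][c:6](Cl)[o:7]1`

`FC(F)(F)[C:5]([CH:10]=[C:1]=[O:4])=[O:7].C[C:6]#[CH:8]>>C[c:6]1[o:7][c:5](C(F)(F)F)[cH:10][c:1](=[O:4])[cH:8]1`

The pair shown is made of two reactions of a single class: from left to right as drawn, a [4+2] cycloaddition of an alpha-oxoketene with an alkyne to a 4H-pyran-4-one each time.

The single change between the two structures is the group on C6: a chlorine atom in the chloro member, a methyl group in the methyl member. Each left-hand side holds two molecules. The chloro member and the methyl member share `[O:4]=[C:1]=[CH:10][C:5](=[O:7])C(F)(F)F`, where C5 carries the trifluoromethyl group, is double-bonded to O7 and is joined through C10 to the ketene carbon C1. The second molecule is a terminal alkyne with a triple bond between C6 and C8: `[CH:8]#[C:6]Cl` in the chloro member, `[CH:8]#[C:6]C` in the methyl member. Each right-hand side is one molecule with a six-membered ring: `[O:4]=[c:1]1[cH:8][c:6](Cl)[o:7][c:5](C(F)(F)F)[cH:10]1` in the chloro member, `C[c:6]1[cH:8][c:1](=[O:4])[cH:10][c:5](C(F)(F)F)[o:7]1` in the methyl member. In both reactions the right-hand side has two new bonds that the left-hand side lacks, O7-C6 and C1-C8, and these close the ring. No bond is lost outright as drawn: O7-C5 drops to a single bond, C10-C1 drops to a single bond, C6-C8 drops to a double bond, and C5-C10 rises to a double bond. On both sides the changed group sits directly on C6, an atom whose bonds change. On the left-hand side C6 is an alkyne carbon bonded to C8; on the right-hand side it is a ring carbon between O7 and C8.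

Reactants and products keep their gas-phase structures, and the solvent model is applied to these in a single-point calculation; the four reaction energies are electronic energies, computed at B3LYP-D3(BJ)/def2-SVP; both reaction energies are defined alike: the difference between the separate, relaxed molecules of the two sides, with the left-hand side subtracted; lower means more negative or less positive, and a lower member is named only where the two differ by more than 1.0 kcal/mol. For the reaction energy in the gas phase the calculation returns -66.7 kcal/mol for the chloro member and -64.0 kcal/mol for the methyl member; the chloro member's reaction energy is the lower of the two, by 2.7 kcal/mol. The reaction energies in a conductor-like polarizable continuum model of toluene are -66.0 kcal/mol (the chloro member) and -63.4 kcal/mol (the methyl member); the chloro member's reaction energy is the lower of the two, by 2.6 kcal/mol. The methyl member's reaction energy less the chloro member's equals the energy of an exchange on paper, in which the methyl member's reaction runs forwards and the chloro member's backwards. From the gas phase to the conductor-like model of toluene, +0.7 kcal/mol is the shift of the chloro member's reaction energy and +0.6 kcal/mol that of the methyl member's: the difference goes from +2.7 kcal/mol to +2.6 kcal/mol, a change of 0.1 kcal/mol. Within the class (333 counted pairs from 229 reactions), one reaction energy shifts by 0.6 kcal/mol and a pair's difference by 0.2 kcal/mol (median sizes); in eight pairs out of ten the difference changes by 0.5 kcal/mol at most; a lower member can be named in the gas phase in 217 pairs: in the conductor-like model of toluene the same member is lower in 207, the other in none, and the call is too close in 10; this pair was itself counted. In the case of one more pair from this class, no correction is applied: the difference in the gas phase is taken over in the conductor-like model of toluene, and eight times out of ten that misses by 0.5 kcal/mol or less; the lower member stays the lower in 207 of 217 pairs that can be ranked; single reaction energies are shifted at least twice as much, 0.6 kcal/mol against 0.2 kcal/mol in the median; whether the continuum model is right in itself, these counts do not say. This pair: a change of 0.1 kcal/mol in the difference, within the 0.5 kcal/mol that covers eight pairs in ten; and the chloro member keeps the lower reaction energy from the gas phase to the conductor-like model of toluene.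

How often such an estimate holds was counted on some computed cases of the class; for further cases it may hold less often.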